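Which bonds form and which break in `[H]/N=C1\C[C:13](=O)[N:14]1[CH3:10].[CH2:5]=[CH2:2]>>[H]/N=C(\C[C:13](=O)[CH2:2][CH3:5])[N:14]=[CH2:10]` and in `O=[CH:4][CH2:8]O.CO[CH:7]=[CH2:12]>>CO[CH:7]([CH2:12][CH:4]=O)[CH2:8]O`? I call these the first reaction and the second reaction, in that order. I take the first reaction now. Two bonds form there: C2-C13 and C5-H10. Two bonds break there: C10-H10 and C13-N14. C10-N14 rises to a double bond. C2-C5 drops to a single bond. Now the second reaction. Two bonds form there: C8-C7 and C4-C12. One bond breaks there: C8-C4. C7-C12 drops to a single bond.

I have the bonds. Now I want the molecules that carry them, and I go back to the first reaction. The cyclic partner is `[H]/N=C1\C[C:13](=O)[N:14]1[CH3:10]`. I count a ring of four atoms: N14, C13, a methylene carbon and the carbon of the imine group. C13 is a carbonyl carbon joined to N14, which makes the ring a cyclic amide. The imine carbon is the fourth ring atom, and it is bound to N14 too. The imine nitrogen sits outside the ring and carries one hydrogen. N14 carries a methyl group, and C10 is its carbon. H10 is one of the hydrogens on C10. The other partner is ethene, `[CH2:5]=[CH2:2]`, with C2 and C5 as its carbons.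

Now I walk the atoms through. H10 leaves C10 and lands on C5. C2 attaches to the carbonyl carbon C13. N14 lets go of C13, and the four-membered ring opens. The reacting atoms H10, C10, N14, C13, C2 and C5 form a ring of six atoms at the transition state. The product is `[H]/N=C(\C[C:13](=O)[CH2:2][CH3:5])[N:14]=[CH2:10]`, and I read it from the carbonyl group outward. C13 is now a ketone carbon. On one side it bears an ethyl group made of C2 and C5. On the other side it bears the methylene carbon that sat in the ring. That methylene carbon is bound to the imine carbon, which keeps its nitrogen and that nitrogen's hydrogen. The imine carbon also still holds N14, and N14 is doubly bonded to C10, now a methylene end. New at the end are a ketone, an ethyl group and a second carbon-nitrogen double bond. Gone are the ring and the amide.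

Next come the partners of the second reaction. One is `O=[CH:4][CH2:8]O`, a small aldehyde. C4 is the aldehyde carbon. C8 is the methylene carbon that carries the hydroxyl group. C4 and C8 are bound to one another. The other is `CO[CH:7]=[CH2:12]`, methyl vinyl ether. C7 carries the methoxy group and is double-bonded to C12, a methylene end.

I walk these atoms through as well. C8 moves from C4 over to C7. C4 takes up C12. The carbons C7 and C12 end up between C8 and C4. The reacting atoms C8, C4, C12 and C7 form a ring of four atoms at the transition state. The product is `CO[CH:7]([CH2:12][CH:4]=O)[CH2:8]O`, and its chain runs C8, C7, C12, C4. C4 stays an aldehyde carbon, C8 keeps its hydroxyl group and C7 keeps its methoxy group. Every hydrogen stays on the atom that holds it in the drawing. New at the end is a saturated chain where the vinyl group stood. The aldehyde group and the hydroxyl group no longer sit on neighbouring carbons.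

Now I compare the drawings. Each reaction has a carbon-carbon double bond that ends as a single bond. The first reaction gains one new carbon-carbon bond, the second reaction two. Each product is an open chain with a carbonyl group. The first reaction opens a ring and breaks a carbon-nitrogen bond. The second reaction starts with no ring and breaks a carbon-carbon bond. The first reaction carries a hydrogen from one carbon to another, and the second reaction carries none. The groups are different as well: amide and imine in the first reaction, aldehyde, alcohol and ether in the second. Side by side, one or more of the bonds that form or break in the first reaction end at a hydrogen atom, in the second reaction none does; both start from two molecules and end as one; the two are paired because their electronic barriers lie within 5.0 kcal/mol, their heavy atoms within three, they share no molecule and are not of one class.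

Each barrier is counted from the separated molecules; all stand at ωB97M-V/def2-TZVP on geometries from B3LYP-D3(BJ)/def2-SVP in the gas phase. Zero-point and thermal terms come from a frequency calculation at B3LYP-D3(BJ)/def2-SVP, at 298.15 K. For the first reaction, in kcal/mol: 58.5 in electronic energy, 58.4 with zero-point energy, 57.2 as an enthalpy, 70.2 as a free energy (harmonic, 1 atm), 68.2 as a free energy (low modes after Grimme, 1 M). From electronic energy to free energy, the second reaction's barrier in kcal/mol reads 56.7 (electronic energy), 58.0 (zero-point energy added), 57.2 (enthalpy), 70.3 (free energy, harmonic, 1 atm), 68.8 (free energy, low modes after Grimme, 1 M). Moving the standard state from 1 atm to 1 M lowers both free-energy barriers by 1.9 kcal/mol at 298.15 K (RT ln 24.46): in each reaction two molecules become one saddle point. The low modes' treatment after Grimme moves the first reaction's barrier by -0.1 and the second's by +0.4 kcal/mol in the last step, apart from the standard state.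

The first reaction's barrier is the higher by 1.8 kcal/mol in electronic energy; in free energy (low modes after Grimme, 1 M) no more than 1.0 kcal/mol lies between the two. Zero-point energy changes the first reaction's barrier less the second's by -1.4, the step to enthalpy by -0.4, the step to free energy by -0.1 and the last step by -0.5 kcal/mol: -2.4 kcal/mol in all, from +1.8 kcal/mol in electronic energy to -0.6 kcal/mol in free energy (low modes after Grimme, 1 M); a plus raises the first reaction's barrier against the second's. Of the four steps zero-point energy moves the gap most; in 57 of every 100 pairs of this kind (a hydrogen at the changing bonds in one reaction alone; both from two molecules to one) chosen as this one is, computed alike, in which one step leads at all, the same step leads. With zero-point energy the first reaction's barrier changes by -0.1 and the second reaction's by +1.3 kcal/mol: the lower step is the first reaction's.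

Back in the drawing, C10-H10 sits in the methyl group on the ring nitrogen N14.

Before anything changes the first reaction has ten bonds to hydrogen as drawn, the second ten. The first reaction has ten modes above 2,500 cm-1 in the two separate molecules and nine at the saddle point; the second has ten and ten; in both the first count equals the number of bonds to hydrogen atoms; in the first reaction one bond to hydrogen breaks, C10-H10, and one such mode is missing at the saddle point; in the second reaction none breaks and none is missing. The modes above 2,500 cm-1 move the first reaction's barrier by -4.4 and the second's by -0.5 kcal/mol: the first reaction's part is the lower; all other modes together move the first's by +4.3 and the second's by +1.8 kcal/mol. What the modes above 2,500 cm-1 take in the first reaction, all other modes together about give back. In this pair, as in 67 of 100 of its kind, the lower zero-point step is that of the reaction with a hydrogen among the atoms whose bonds form or break; here every pair of the kind is counted, whichever step leads, and only the two zero-point steps are compared.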